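`CO[C@H:3]1[CH:2]=[C:8](C2CC2)[C:7]1=O`

Start with the groups. C3 carries a methoxy group and one hydrogen, and it is the stereocentre of the molecule. C8 carries a cyclopropyl group. C2 carries one hydrogen and sits between these two substituted carbons. C7 is the carbonyl carbon: it holds its oxygen by a double bond and has C3 on one side and C8 on the other. The two substituents stand on opposite corners of the ring, C3 and C8, with C2 and C7 as the two atoms that link them.

The whole reactant, `CO[C@H]1C=C(C2CC2)C1=O`, is a four-membered carbon ring with a ketone and one ring double bond, and its substituents are the methoxy and cyclopropyl groups. With labels it is `CO[C@H:3]1[CH:2]=[C:8](C2CC2)[C:7]1=O`.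

The reaction is one step: `CO[C@H:3]1[CH:2]=[C:8](C2CC2)[C:7]1=O>>CO/[CH:3]=[CH:2]\[C:8](C1CC1)=[C:7]=O`. C7-C3 breaks, and that opens the ring. C2-C3 rises to a double bond. C8-C2 drops to a single bond. C7-C8 rises to a double bond. The four ring carbons stay joined as one open chain, running C3, C2, C8, C7.

The product is `CO/[CH:3]=[CH:2]\[C:8](=[C:7]=O)C1CC1`. The methoxy group stays on C3, which now belongs to a carbon-carbon double bond and keeps its hydrogen; the stereocentre at C3 is gone. C2 keeps its hydrogen too. The product is drawn with the methoxy group and C8 cis on that double bond. The cyclopropyl group stays on C8, which is now bonded to C2, C7 and the cyclopropyl ring. C7 ends the chain as a cumulated carbon, with one double bond to C8 and one to its oxygen.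

This reaction's class has a card, which rests on 35 reactions of our own computing; each is, as drawn, an electrocyclic ring opening of a cyclobutenone to a vinylketene, and has a path that joins its two ends; all of them lie outside the larger kinds of reactant in this class, and have an alkyl group as their varied group. At ωB97M-V/def2-TZVP//B3LYP-D3(BJ)/def2-SVP in the gas phase, all energies are electronic; a barrier counts from the minimum at the reactant end of the path. Eight of ten barriers of the card lie between 25.5 kcal/mol and 37.3 kcal/mol; the median is 31.8 kcal/mol. The card's test on itself: each member is left out in turn and given the median of the others; the mean absolute error is 3.9 kcal/mol, and 34% of the estimates lie within two kcal/mol. Left out in its turn, this reaction is given 31.6 kcal/mol. Computed for this reaction itself, the barrier is 37.7 kcal/mol. Against the card's middle eight tenths this barrier lies over the span's upper end. The estimate is 6.1 kcal/mol too low; this miss is larger than the card's mean error, 3.9 kcal/mol. At the saddle point, C7-C3: between 2.10 Å and 2.17 Å in eight of ten of the card's reactions, 2.12 Å by the card's estimate, 2.15 Å in the calculation. By how far its bonds have changed, this is a central transition state.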